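Two carbonyl groups sit side by side in the reactant `C=C(C)[C:2](=O)[C:6](=[O:5])[NH:4]N`. C2 is the ketone carbon: it carries its own oxygen, an isopropenyl group and the bond to C6. C6 is the amide carbon: it carries O5 as its carbonyl oxygen and the bond to N4. N4 carries one hydrogen and an amino group, and this end of the molecule is a hydrazide. No ring is drawn anywhere in the reactant, and the one carbon-carbon double bond is the one in the isopropenyl group on C2. The step as drawn is `C=C(C)[C:2](=O)[C:6](=[O:5])[NH:4]N>>[O+:5]#[C-:6].C=C(C)[C:2](=O)[NH:4]N`. Steps of two public data sets, computed anew, with the same pattern of forming, breaking and order-changing bonds between the same elements make up its class.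

C6 stands between C2 and N4, held to each by a single bond. C6-C2 breaks and N4-C6 breaks, and in the same step N4-C2 forms, joining the nitrogen directly to the ketone carbon. C6 and O5 leave as a separate molecule, `[C-:6]#[O+:5]`, carbon monoxide: the link between them is drawn double in the reactant and triple here, with a formal negative charge on C6 and a formal positive charge on O5. At the saddle point C2, C6 and N4 form a three-membered ring, and C6-O5 lies outside it. What is new in the other product, `C=C(C)[C:2](=O)[NH:4]N`, is the amide link at C2, which now bears its oxygen, the isopropenyl group and N4. The amino group and the hydrogen on N4 are unchanged as drawn.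

Both barriers are electronic energies in the gas phase, counted from the minimum at the reactant end of the path, on geometries from B3LYP-D3(BJ)/def2-SVP. Between B3LYP/def2-SVP and B3LYP-D3(BJ)/def2-SVP this step's barrier moves by -1.0 kcal/mol: from 65.4 kcal/mol to 64.4 kcal/mol. Among the 58 steps of its class computed alike the median move is -0.6 kcal/mol; between -1.3 kcal/mol and -0.1 kcal/mol lie eight of ten: this step lies inside that span. Add the class's median to a barrier at B3LYP/def2-SVP: in eight of ten or more of these steps the sum lay within 0.7 kcal/mol of the barrier at B3LYP-D3(BJ)/def2-SVP; on a next step of the class allow for as much. On this step itself 65.4 kcal/mol with the median added gives 64.8 kcal/mol, 0.4 kcal/mol from the 64.4 kcal/mol at B3LYP-D3(BJ)/def2-SVP: within that allowance; with nothing added the two barriers lie 1.0 kcal/mol apart; this step is itself among the 58 steps counted.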